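`C[B@H-:4](C1CC1)[N+:3](C)=[CH2:9]`

A: B4 carries a methyl group, a cyclopropyl ring and the hydrogen H4, and it is bonded to N3. N3 also carries a methyl group and stands double-bonded to the methylene end C9, so the nitrogen bears the formal plus charge and the boron the formal minus charge. The step as drawn is `C[B@H-:4](C1CC1)[N+:3](C)=[CH2:9]>>C[B:4](C1CC1)[N:3](C)[CH3:9]`. The step drawn here, read from left to right, is a hydride shift from boron to carbon in the Lewis adduct of a borane and an imine. The step starts from the Lewis adduct of the borane and the imine, and the B-N bond stays; the saddle point and the path are computed here for that adduct alone, in the gas phase.

B: Which bonds does the drawing change?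

A: H4-C9 forms, B4-H4 breaks, and C9-N3 drops to a single bond. B4 and C9 both hang on N3, so H4 travels between two neighbours of the same nitrogen. On the product side boron has three substituents and no formal charge remains.

B: So what is open? How far from C9 is H4 at the saddle point, and how much has its tie to B4 stretched?

A: The optimised structure has lengths of 1.87 Å for H4-C9 and 1.27 Å for B4-H4 at the transition state. The ends of the path stand at a B4-H4 distance of 1.23 Å at the reactant end of the path and an H4-C9 distance of 1.10 Å at the product end of the path.

B: And how far has each bond come in bond order?

A: Bond orders are Wiberg bond orders in the IAO basis and charges are IAO charges, at B3LYP-D3(BJ)/def2-SVP. The saddle point carries an H4-C9 bond order of 0.12 at the transition state and a B4-H4 bond order of 0.74. H4-C9 stands at 13% of its change in bond order, and B4-H4 stands at 22% of its change in bond order. The two forming and breaking bonds have made 17% of their change in bond order on average.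

B: What about the two bonds at the nitrogen?

A: There the structure shows a C9-N3 bond order of 1.51 and a B4-N3 bond order of 0.58.

B: Where does that place the saddle point between the two ends, and how many stages does the path have?

A: This is an early transition state, and along the path the bonds change in one stage.

B: Does H4 travel as a charged atom? What do H4 and C9 carry along the way?

A: The calculation has H4 with a charge of -0.06 e at the reactant end of the path and C9 with a charge of -0.07 e. Next comes H4 with a charge of 0.00 e at the transition state and C9 with a charge of 0.00 e.

B: Now the energy. How high is the climb from the adduct?

A: What follows is free energy (low modes after Grimme, 1 atm) at ωB97X-D/def2-SVP on geometries from B3LYP-D3(BJ)/def2-SVP in the gas phase, with each barrier counted from the minimum at the reactant end of the path, wherever nothing else is named. The calculation gives a barrier of 26.6 kcal/mol in free energy (low modes after Grimme, 1 atm) above the minimum at the reactant end of the path at ωB97X-D/def2-SVP//B3LYP-D3(BJ)/def2-SVP in the gas phase.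

B: Where does the step end?

A: It ends with a reaction energy that comes to -35.6 kcal/mol in free energy (low modes after Grimme, 1 atm) between the minima at the two ends of the path at ωB97X-D/def2-SVP//B3LYP-D3(BJ)/def2-SVP in the gas phase.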